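`CO[C:4]1=[CH:11][C@@H:2]2[C:9](=O)[O:10][C@H:1]1[C:3](C=O)=[C:6]2C`

The carbon ring of the reactant has six members and carries three substituents. A methoxy group sits on C4 and a formyl group on C3, and these two atoms flank C1, which holds O10 of the lactone bridge. On the other side of the ring, C2 holds C9, the carbonyl carbon of that bridge. One neighbour of C2 is C6, which bears a methyl group; the other is C11, which carries a hydrogen and is joined to C4 by a double bond. C3 and C6 are joined by a double bond as well.

The step is drawn as `CO[C:4]1=[CH:11][C@@H:2]2[C:9](=O)[O:10][C@H:1]1[C:3](C=O)=[C:6]2C>>CO[c:4]1[cH:11][cH:2][c:6](C)[c:3](C=O)[cH:1]1.O=[C:9]=[O:10]`. As drawn, from left to right, this step is a retro-Diels-Alder loss of carbon dioxide from the bicyclic adduct of a 2-pyrone and an alkyne. C2-C9 and C1-O10 break, so the bridge leaves as carbon dioxide and the carbon ring remains as a benzene ring with its methoxy, formyl and methyl groups. Two questions arise from these structures: how high the barrier is, and how far the products lie from the reactant.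

The forecaster reasoned that C1-O10 should be the weaker of the two bonds. It expected that cleavage to run ahead of the break at C2-C9. The forecaster mistook the methoxy and formyl groups for a push-pull pair, though the saturated C1 separates their double bonds in the reactant and they are meta to each other in the product. From that premise it reasoned that this pair should bring the barrier below that of an unsubstituted bicyclic lactone. The forecaster argued that loss of the bicyclic skeleton should release energy. It expected the benzene ring and carbon dioxide to lie below the reactant on the electronic surface.

Energies are given in electronic energy at ωB97M-V/def2-TZVP//B3LYP-D3(BJ)/def2-SVP in the gas phase, unless something else is named, and a barrier is counted from the reactant at its lowest located minimum. The saddle point stands at a 26.4 kcal/mol barrier in electronic energy above the reactant at its lowest located minimum at ωB97M-V/def2-TZVP//B3LYP-D3(BJ)/def2-SVP in the gas phase. The blind forecast of 26.0 kcal/mol for the barrier in electronic energy above the reactant at its lowest located minimum at ωB97M-V/def2-TZVP//B3LYP-D3(BJ)/def2-SVP in the gas phase was 0.4 kcal/mol too low, which counts as a hit.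

Other kinds of energy can be quoted for this same saddle point. Zero-point energy is the vibrational energy that a molecule retains even in its lowest vibrational state. With this term included, the calculation has a 24.2 kcal/mol barrier in electronic energy with zero-point energy above the reactant at its lowest located minimum at ωB97M-V/def2-TZVP//B3LYP-D3(BJ)/def2-SVP in the gas phase. Enthalpy comes next, with a 24.5 kcal/mol barrier in enthalpy above the reactant at its lowest located minimum at ωB97M-V/def2-TZVP//B3LYP-D3(BJ)/def2-SVP in the gas phase. The free energy then appears as a 23.5 kcal/mol barrier in free energy (harmonic, 1 atm) above the reactant at its lowest located minimum at ωB97M-V/def2-TZVP//B3LYP-D3(BJ)/def2-SVP in the gas phase. The treatment of the low modes brings in a 23.7 kcal/mol barrier in free energy (low modes after Grimme, 1 atm) above the reactant at its lowest located minimum at ωB97M-V/def2-TZVP//B3LYP-D3(BJ)/def2-SVP in the gas phase. The molar standard state gives a 23.5 kcal/mol barrier in free energy (harmonic, 1 M) above the reactant at its lowest located minimum at ωB97M-V/def2-TZVP//B3LYP-D3(BJ)/def2-SVP in the gas phase and a 23.7 kcal/mol barrier in free energy (low modes after Grimme, 1 M) above the reactant at its lowest located minimum at ωB97M-V/def2-TZVP//B3LYP-D3(BJ)/def2-SVP in the gas phase.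

The geometries can stay fixed while the level of theory is varied. On the geometries optimised at B3LYP-D3(BJ)/def2-SVP, the saddle point's and those of the minima on both sides, the barrier in electronic energy above the reactant at its lowest located minimum in the gas phase comes to 21.2 kcal/mol at B3LYP-D3(BJ)/def2-SVP, 25.0 kcal/mol at PBE0-D3(BJ)/def2-SVP, 24.0 kcal/mol at PBE0-D3(BJ)/def2-TZVP, 25.3 kcal/mol at ωB97X-D/def2-TZVP and 26.4 kcal/mol at ωB97M-V/def2-TZVP. Each of these levels can also be set against the one used for the geometries. Set against B3LYP-D3(BJ)/def2-SVP, PBE0-D3(BJ)/def2-SVP//B3LYP-D3(BJ)/def2-SVP raises the barrier, counted from the reactant at its lowest located minimum, by 3.8 kcal/mol, both in electronic energy in the gas phase. Set against B3LYP-D3(BJ)/def2-SVP, PBE0-D3(BJ)/def2-TZVP//B3LYP-D3(BJ)/def2-SVP raises the barrier, counted from the reactant at its lowest located minimum, by 2.8 kcal/mol, both in electronic energy in the gas phase. Set against B3LYP-D3(BJ)/def2-SVP, ωB97X-D/def2-TZVP//B3LYP-D3(BJ)/def2-SVP raises the barrier, counted from the reactant at its lowest located minimum, by 4.1 kcal/mol, both in electronic energy in the gas phase.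

The remaining question is where the step leads. The path ends with a reaction energy of -48.4 kcal/mol in electronic energy between the minima at the two ends of the path at ωB97M-V/def2-TZVP//B3LYP-D3(BJ)/def2-SVP in the gas phase. The geometry's own level has a reaction energy of -53.1 kcal/mol in electronic energy between the minima at the two ends of the path at B3LYP-D3(BJ)/def2-SVP in the gas phase. The separated products give a reaction energy of -38.4 kcal/mol in electronic energy between the separate, relaxed molecules of the two sides at ωB97M-V/def2-TZVP//B3LYP-D3(BJ)/def2-SVP in the gas phase. The blind forecast of -58.0 kcal/mol for the reaction energy in electronic energy between the separate, relaxed molecules of the two sides at ωB97M-V/def2-TZVP//B3LYP-D3(BJ)/def2-SVP in the gas phase was 19.6 kcal/mol too low.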